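What a forecaster could see was the structures, the bonds that change, the level and the medium; what stayed hidden was every number of the calculation. The reaction as drawn is `C/[CH:3]=[C:2](/C)N.N[NH:9][CH3:6]>>C[CH:3]([C:2](C)(N)[NH:9]N)[CH3:6]`. Partner A is `[CH3:6][NH:9]N`, which bears C6 and N9, and partner B is `C/[CH:3]=[C:2](/C)N`, which bears C2 and C3. In the drawing, C6 is a methyl carbon on N9, while C2 and C3 are joined by the double bond. C2 also bears an amino group and a methyl group. C6-C3 and N9-C2 form, C6-N9 breaks, and C2-C3 drops to a single bond. The reacting atoms make a ring of four atoms at the transition state.

The forecaster pictured a methyl group passing from N9 to C3 through that ring. It reasoned that a front-side displacement at saturated carbon in so small a ring would be electronically poorly matched and costly. The nitrogen on C2 should push electron density into the double bond. The forecaster argued that the second nitrogen on N9 would make N9 a somewhat better leaving group. The forecaster concluded that the substituents would soften the cost only a little. The migrating carbon should sit roughly midway between N9 and C3, with both partial bonds long. The forecaster reasoned that the old bonds would be substantially broken and the new ones only partly formed, and it concluded that the transition state would be central.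

The breaking bond is the place to begin, and the optimised path has C6-N9 at 1.45 Å at the reactant end of the path and C6-N9 at 1.95 Å at the transition state. The forecast of 1.95 Å for C6-N9 is exactly the calculated value and counts as a hit. The bond that forms to the methyl carbon ends at C6-C3 at 1.53 Å at the product end of the path and stands at C6-C3 at 2.46 Å at the transition state. The forecast of 2.15 Å for C6-C3 is 0.31 Å shorter than the calculated value. The remaining new bond has N9-C2 at 1.53 Å against N9-C2 at 1.47 Å at the product end of the path.

For how far each bond has travelled, bond orders are Wiberg bond orders in the IAO basis and charges are IAO charges, at B3LYP-D3(BJ)/def2-SVP. The saddle point carries a C6-C3 bond order of 0.41 at the transition state, a C6-N9 bond order of 0.49 and an N9-C2 bond order of 0.85. The drawn double bond appears there with a C2-C3 bond order of 1.05. In terms of progress, C6-C3 has covered 40% of the way to its product bond order, and C6-N9 has covered 53% of the way to its product bond order. N9-C2 has covered 87% of the way to its product bond order. The three forming and breaking bonds have made 60% of their change in bond order on average. The blind forecast that the transition state would be central holds: the saddle point is central. The path runs in one stage, and N9-C2 is further along than C6-C3 at the transition state. Concerning the sequence, along the path N9-C2 changes before C6-N9.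

Charge passes between the two molecules on the way: partner A has given up 0.20 e of charge at the transition state, and partner B has taken up 0.20 e of charge at the transition state. On the nitrogen of that transfer, the path has a charge of -0.30 e on N9 at the reactant end of the path and a charge of -0.13 e on N9 at the transition state. On the carbon that receives the methyl group, it has a charge of -0.23 e on C3 at the reactant end of the path and a charge of -0.39 e on C3 at the transition state. Among the frontier orbitals, the gap from the HOMO of partner A to the LUMO of partner B at B3LYP-D3(BJ)/def2-SVP, 7.3 eV, is larger than the gap from the HOMO of partner B to the LUMO of partner A at B3LYP-D3(BJ)/def2-SVP, 6.6 eV.

The energy of the step comes next. Unless something else is named, an energy here is an electronic energy at ωB97M-V/def2-TZVP on geometries from B3LYP-D3(BJ)/def2-SVP in the gas phase, and a barrier is counted from the complex of the two partners. Deforming the two molecules is one part of the cost: the electronic distortion energy of partner B at B3LYP-D3(BJ)/def2-SVP in the gas phase, 41.9 kcal/mol, is smaller than that of partner A, 49.5 kcal/mol. Between the deformed molecules the calculation finds an electronic interaction energy of -15.9 kcal/mol between the two distorted partners at the transition state at B3LYP-D3(BJ)/def2-SVP in the gas phase. The 49.5 kcal/mol of electronic energy to distort partner A, the 41.9 kcal/mol of electronic energy to distort partner B and the electronic interaction energy of -15.9 kcal/mol between them add up to the barrier of 75.5 kcal/mol in electronic energy above the separated molecules at B3LYP-D3(BJ)/def2-SVP in the gas phase. The step as a whole comes with a -16.3 kcal/mol reaction energy in electronic energy between the minima at the two ends of the path at ωB97M-V/def2-TZVP//B3LYP-D3(BJ)/def2-SVP in the gas phase. For the climb itself, the computed result is a barrier of 87.6 kcal/mol in electronic energy above the complex of the two partners at ωB97M-V/def2-TZVP//B3LYP-D3(BJ)/def2-SVP in the gas phase. The blind forecast of 58.0 kcal/mol for the barrier in electronic energy above the complex of the two partners at ωB97M-V/def2-TZVP//B3LYP-D3(BJ)/def2-SVP in the gas phase lies 29.6 kcal/mol under the calculated value.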